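I write the step down: `C[C:5]1=[C:2](C(F)F)[CH2:7][N:1]=[N:6][CH2:4]1>>C[C:5]([C:2](C(F)F)=[CH2:7])=[CH2:4].[N:1]#[N:6]`. Two bonds break: C7-N1 and C4-N6. C7-C2 rises to a double bond. C5-C4 rises to a double bond. C2-C5 drops to a single bond. N6-N1 goes from the double bond as drawn to a triple bond. The drawn ring has six atoms. The methyl group stands on C5, and the difluoromethyl group stands on C2. Both ring nitrogens leave as one molecule.

As drawn, from left to right, this step is a retro-Diels-Alder loss of dinitrogen from a 3,6-dihydropyridazine to a diene.

Now my questions. How high is the saddle point? Which kind of energy am I quoting when I say "the barrier"? One term I settle at once: the free energy of activation is the gap in free energy between the saddle point and the minimum it is climbed from. From which minimum do I count? Where does the step end? I take them in that order.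

I fix the convention now: energies are given in electronic energy at ωB97M-V/def2-TZVP//B3LYP-D3(BJ)/def2-SVP in the gas phase, unless something else is named, and a barrier is counted from the reactant at its lowest located minimum.

I begin with the bare electronic energy. For this saddle point, the calculation gives a 15.2 kcal/mol barrier in electronic energy above the reactant at its lowest located minimum at ωB97M-V/def2-TZVP//B3LYP-D3(BJ)/def2-SVP in the gas phase. That is my reference number, and I move one kind of energy at a time from here.

I take the next kind. The step then carries a 13.3 kcal/mol barrier in electronic energy with zero-point energy above the reactant at its lowest located minimum at ωB97M-V/def2-TZVP//B3LYP-D3(BJ)/def2-SVP in the gas phase.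

Enthalpy is my next stop. Here I write down a 13.5 kcal/mol barrier in enthalpy above the reactant at its lowest located minimum at ωB97M-V/def2-TZVP//B3LYP-D3(BJ)/def2-SVP in the gas phase.

I go one kind further. For this step, the calculation arrives at a 13.4 kcal/mol barrier in free energy (harmonic, 1 atm) above the reactant at its lowest located minimum at ωB97M-V/def2-TZVP//B3LYP-D3(BJ)/def2-SVP in the gas phase.

I change the standard state and leave the rest alone. Now I have a 13.4 kcal/mol barrier in free energy (harmonic, 1 M) above the reactant at its lowest located minimum at ωB97M-V/def2-TZVP//B3LYP-D3(BJ)/def2-SVP in the gas phase.

Next I go back and change the treatment of the low modes. That gives a 13.3 kcal/mol barrier in free energy (low modes after Grimme, 1 atm) above the reactant at its lowest located minimum at ωB97M-V/def2-TZVP//B3LYP-D3(BJ)/def2-SVP in the gas phase.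

I make both changes at once. The entry is then a 13.3 kcal/mol barrier in free energy (low modes after Grimme, 1 M) above the reactant at its lowest located minimum at ωB97M-V/def2-TZVP//B3LYP-D3(BJ)/def2-SVP in the gas phase.

That settles the kinds. The starting point is my next question. The path has a minimum of its own at its reactant end, and I can count from that point. Counted that way, the step costs a 13.5 kcal/mol barrier in electronic energy above the minimum at the reactant end of the path at ωB97M-V/def2-TZVP//B3LYP-D3(BJ)/def2-SVP in the gas phase.

Last, I follow the path to its far end. It arrives at the diene `C=C(C)C(=C)C(F)F` and dinitrogen `N#N`. For this pair of end points, the calculation gives a reaction energy of -36.9 kcal/mol in electronic energy between the minima at the two ends of the path at ωB97M-V/def2-TZVP//B3LYP-D3(BJ)/def2-SVP in the gas phase. The same two ends also carry a reaction energy of -31.8 kcal/mol in electronic energy between the minima at the two ends of the path at B3LYP-D3(BJ)/def2-SVP in the gas phase.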